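What does this bicyclic adduct do in the step `O=[C:2]1[O:8][C@H:1]2[CH:7]=[CH:4][C@:6]1(Cl)[CH:10]=[C:3]2c1ccccn1>>O=[C:2]=[O:8].Cl[c:6]1[cH:4][cH:7][cH:1][c:3](-c2ccccn2)[cH:10]1`, and which bonds change between which atoms?

Start at the atoms that carry something. C6 bears the chlorine and no hydrogen, and it is bonded to the carbonyl carbon C2 and to the ring carbons C4 and C10. C1 bears one hydrogen and the ester oxygen O8, and it is bonded to C7 and C3. C3, next to C1, carries the pyridine ring, attached through the carbon beside the pyridine nitrogen. C2 bears the carbonyl oxygen as well as O8.

As drawn, from left to right, this step is a retro-Diels-Alder loss of carbon dioxide from the bicyclic adduct of a 2-pyrone and an alkyne.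

Now look at the skeleton of the reactant. C1 and C6 are the two bridgehead atoms, and three bridges of two atoms each join them: C7 and C4 with a double bond between them, C3 and C10 with a double bond between them, and the ester group, O8 and C2. The two carbon bridges and the bridgeheads make up a six-membered carbon ring: C1, C7, C4, C6, C10, C3. No bond of the pyridine ring stands among those that change.

Two bonds break: C6-C2 and C1-O8. That takes the ester bridge off the carbon ring as one piece. In that piece, C2 keeps its carbonyl oxygen and O8-C2 rises to a double bond, so what leaves is carbon dioxide. In the carbon ring, C6-C4, C6-C10, C7-C1 and C1-C3 gain double-bond character, and C4-C7 and C10-C3, the two double bonds of the adduct, become bonds of the new ring.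

That new ring is a benzene ring: C6 bears the chlorine, C1 its hydrogen and C3 the pyridine ring, with C10 standing between C6 and C3.

B3LYP-D3(BJ)/def2-SVP for energies, geometries and harmonic frequencies alike, an ideal gas at 298.15 K and 1 atm; in this class one molecule passes through the saddle point, and barriers count from the reactant at its lowest located minimum.

A Gibbs free energy of activation adds to the electronic barrier the changes in zero-point energy, thermal enthalpy and, times minus the temperature, entropy.

15.9 kcal/mol in electronic energy, 14.0 kcal/mol in free energy: a correction of -1.9 kcal/mol.

The entropy term alone comes to -0.4 kcal/mol: a single molecule keeps its translation and nearly all its rotation on the way to the saddle point.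

163 reactions counted for the class: a median correction of -1.9 kcal/mol, four in five between -2.2 kcal/mol and -1.5 kcal/mol; here it lies inside that range.

Taking 1.9 kcal/mol off the electronic barrier of each of these reactions gave the one in free energy to within 0.4 kcal/mol in at least four cases in five: the margin to keep.

Here: 15.9 kcal/mol less 1.9 kcal/mol leaves 14.0 kcal/mol, against 14.0 kcal/mol computed: 0.0 kcal/mol apart, inside the margin.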